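`C[n:2]1[n:7][n:1][c:9](C2CC2)[n:5]1`

You have a methyl group on N2 and a cyclopropyl group on C9 in this step: `C[n:2]1[n:7][n:1][c:9](C2CC2)[n:5]1>>C[N-:2][N+:5]#[C:9]C1CC1.[N:7]#[N:1]`. The step drawn here, read from left to right, is a loss of dinitrogen from a 2-substituted tetrazole to a nitrile imine. What stands on the left? One molecule, a tetrazole, whose five-membered ring holds four nitrogens and one carbon. In that ring, N2 is bonded to N7 and N5, and C9 is bonded to N1 and N5. What stands on the right? Two molecules. One is dinitrogen, `[N:7]#[N:1]`, made of N7 and N1 and drawn with a triple bond. The other is the nitrile imine `C[N-:2][N+:5]#[C:9]C1CC1`, an open chain of the methyl carbon, N2, N5 and C9. There N2 carries a formal negative charge, N5 carries a formal positive charge, and C9-N5 is drawn as a triple bond. Which bonds are gone? C9-N1 breaks, and N2-N7 breaks. Which bonds are new? None joins two atoms that were apart on the left. A reaction energy is the difference between the separate, relaxed molecules of the two sides; only the level of the energy changes: the geometries are those of B3LYP-D3(BJ)/def2-SVP; the energies are electronic, in the gas phase. From B3LYP-D3(BJ)/def2-SVP to B3LYP-D3(BJ)/def2-TZVP this step's reaction energy goes from 27.8 kcal/mol to 20.5 kcal/mol; the shift is -7.3 kcal/mol. Within the class, over 274 counted steps, the shift has its median at -7.1 kcal/mol; -7.6 kcal/mol to -6.4 kcal/mol holds eight of ten; this step is among those counted and lies inside that span. With a further step of this class in hand, the reaction energy at B3LYP-D3(BJ)/def2-TZVP is estimated as the one at B3LYP-D3(BJ)/def2-SVP less 7.1 kcal/mol; the margin is 0.7 kcal/mol, that span's farthest reach from its median; the margin tells how well the one level can stand in for the other in this class, not how accurate either is. On this step: 27.8 kcal/mol less 7.1 kcal/mol gives 20.7 kcal/mol, against 20.5 kcal/mol at B3LYP-D3(BJ)/def2-TZVP, a gap of 0.2 kcal/mol, inside the margin.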